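`CN(C)C(=O)[C:1]1=[CH:10][C@H:8]2[CH2:7][CH2:5][C@@H:11]1[C:6](C#N)=[C:3]2C#N`

Which bonds between C8, C7, C11 and C5 have to be made or broken in `CN(C)C(=O)[C:1]1=[CH:10][C@H:8]2[CH2:7][CH2:5][C@@H:11]1[C:6](C#N)=[C:3]2C#N>>CN(C)C(=O)[c:1]1[cH:10][cH:8][c:3](C#N)[c:6](C#N)[cH:11]1.[CH2:7]=[CH2:5]`? As drawn, from left to right, this step is a retro-Diels-Alder loss of an alkene from a bicyclooctadiene to an arene.

Two bonds break, C8-C7 and C11-C5. No pair of atoms that stands apart on the left is joined by a new bond on the right.

What is the molecule on the left? The reactant `CN(C)C(=O)[C:1]1=[CH:10][C@H:8]2[CH2:7][CH2:5][C@@H:11]1[C:6](C#N)=[C:3]2C#N` is bicyclic, with C8 and C11 as its bridgeheads. Three bridges join them: C10 and C1, linked by a double bond; C3 and C6, linked by a double bond; and C7 and C5, linked by a single bond.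

What sits at the reacting atoms? C8 and C11 each carry one hydrogen, and C7 and C5 are methylene carbons. C11 has C1 as a neighbour, which bears the dimethylamide group, and C6, which bears a cyano group. C8 has C10 as a neighbour, which carries a hydrogen, and C3, which bears the second cyano group.

What stands on the right? C7 and C5 make up ethene, `[CH2:7]=[CH2:5]`, and C5-C7 rises to a double bond. The other product, `CN(C)C(=O)[c:1]1[cH:10][cH:8][c:3](C#N)[c:6](C#N)[cH:11]1`, is an arene with the ring atoms C1, C10, C8, C3, C6 and C11 in that sequence. C8-C10, C8-C3, C1-C11 and C11-C6, single bonds on the left, gain double-bond character in that ring. C10-C1 and C6-C3, double bonds on the left, are bonds of the same ring on the right.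

Each reaction energy is taken between the separate, relaxed molecules of the two sides; the comparison is of electronic energies in the gas phase; the two levels differ in how the energy is computed, not in the structures: the geometries are those of B3LYP-D3(BJ)/def2-SVP. From B3LYP-D3(BJ)/def2-SVP to B3LYP-D3(BJ)/def2-TZVP this step's reaction energy goes from 6.5 kcal/mol to 0.0 kcal/mol, a shift of -6.5 kcal/mol. Among the 149 steps counted for this class, the median shift is -6.1 kcal/mol, with eight of ten between -6.6 kcal/mol and -5.8 kcal/mol; this step is among those counted and lies inside that span. With a further step of this class in hand, the class's rule gives that step's reaction energy at B3LYP-D3(BJ)/def2-TZVP as the one at B3LYP-D3(BJ)/def2-SVP less 6.1 kcal/mol; 0.5 kcal/mol is the margin, as far as that span reaches from the median; such a margin covers the move from one level to the other and says nothing of the error left at the second. On this step: 6.5 kcal/mol less 6.1 kcal/mol gives 0.4 kcal/mol; the value computed at B3LYP-D3(BJ)/def2-TZVP is 0.0 kcal/mol; the two values lie 0.4 kcal/mol apart, inside the margin. This step's reaction energy is better taken from ωB97M-V/def2-TZVP, which on the same geometries gives +8.6 kcal/mol.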